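The forecaster looked at `Fc1ccc([C:9]#[N+:8][CH2-:5])cc1.FC(F)(F)[CH:2]=[CH2:3]>>Fc1ccc([C:9]2=[N:8][CH2:5][CH2:3][C@H:2]2C(F)(F)F)cc1` and thought that the chain from C5 through N8 to C9 should close onto the double bond between C2 and C3. As drawn, from left to right, this step is a 1,3-dipolar cycloaddition of a nitrile ylide to an alkene. Partner A is `[CH2-:5][N+:8]#[C:9]c1ccc(F)cc1`, which bears C5, N8 and C9, and partner B is `[CH2:3]=[CH:2]C(F)(F)F`, which bears C2 and C3. As drawn, C5 carries the formal negative charge and N8 the formal positive charge, C9 carries the fluorinated aryl ring, and C2 carries the trifluoromethyl group. Two bonds form, C9-C2 and C5-C3, and no bond breaks, while C2-C3 drops to a single bond and N8-C9 drops to a double bond. The product is a five-membered cyclic imine in which the fluorinated aryl ring and the trifluoromethyl group stand on neighbouring ring carbons.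

The forecaster reasoned that partner A would be a strongly electron-rich dipole with its high-lying occupied orbital density on C5, a placement that is probably mistaken, since in such nitrile ylides that orbital is usually taken to be largest on the nitrile carbon, C9. The trifluoromethyl group should pull density from both alkene carbons of partner B, and it should put the largest coefficient of the empty orbital on C3. The forecaster concluded that donation from the dipole into the alkene would drive the reaction, with the main interaction between C5 and C3. That contact should therefore be well developed at the transition state, and C9-C2 should still be long and only weakly developing. The forecaster judged that a very reactive dipole and an activated alkene should keep the barrier down. Turning a triple bond and a pi bond into two sigma bonds inside a ring should release much energy, and that release should place the transition state early.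

The calculation now takes over, starting from the two ends of the path. Unless something else is named, an energy here is an electronic energy at ωB97M-V/def2-TZVP on geometries from B3LYP-D3(BJ)/def2-SVP in the gas phase and a barrier is counted from the complex of the two partners. The whole step comes with a reaction energy that comes to -76.5 kcal/mol in electronic energy between the minima at the two ends of the path at ωB97M-V/def2-TZVP//B3LYP-D3(BJ)/def2-SVP in the gas phase. How high is the saddle point between those ends? With the saddle point and the minima on both sides kept as optimised at B3LYP-D3(BJ)/def2-SVP, the barrier in electronic energy above the complex of the two partners in the gas phase comes to 2.8 kcal/mol at B3LYP-D3(BJ)/def2-SVP, 2.1 kcal/mol at B3LYP-D3(BJ)/6-31G(d), 4.4 kcal/mol at M06-2X/def2-TZVP, 4.5 kcal/mol at ωB97X-D/6-311+G(d,p) and 4.2 kcal/mol at ωB97M-V/def2-TZVP. The blind forecast of 8.0 kcal/mol for the barrier in electronic energy above the complex of the two partners at ωB97M-V/def2-TZVP//B3LYP-D3(BJ)/def2-SVP in the gas phase proved 3.8 kcal/mol too high.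

What does it cost to bring the two partners into the geometry of that saddle point? The electronic distortion energy of partner A at B3LYP-D3(BJ)/def2-SVP in the gas phase, 8.7 kcal/mol, is larger than that of partner B, 5.1 kcal/mol. Against this distortion stands an electronic interaction energy of -16.5 kcal/mol between the two distorted partners at the transition state at B3LYP-D3(BJ)/def2-SVP in the gas phase. The frontier orbitals offer a further view of the encounter. Partner A has the HOMO of partner A at -5.5 eV at B3LYP-D3(BJ)/def2-SVP, and partner B has the LUMO of partner B at -0.9 eV at B3LYP-D3(BJ)/def2-SVP. The gap from the HOMO of partner A to the LUMO of partner B at B3LYP-D3(BJ)/def2-SVP, 4.7 eV, is smaller than the gap from the HOMO of partner B to the LUMO of partner A at B3LYP-D3(BJ)/def2-SVP, 6.8 eV.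

Now the two contacts themselves, beginning with the one between the methylene end of partner A and the terminal carbon of partner B. The transition state has C5-C3 measuring 2.44 Å at the transition state. The forecast of 2.15 Å for C5-C3 proved 0.29 Å too short. The contact between the aryl-bearing carbon and the carbon with the trifluoromethyl group comes out with C9-C2 measuring 2.51 Å. The forecast of 2.45 Å for C9-C2 proved 0.06 Å too short, which counts as a hit.

Lengths are one measure of progress, and bond orders are another. Bond orders are Wiberg bond orders in the IAO basis and charges are IAO charges, at B3LYP-D3(BJ)/def2-SVP. The transition state carries a C5-C3 bond order of 0.25 at the transition state and a C9-C2 bond order of 0.20. Among the bonds present from the start, it has a C2-C3 bond order of 1.68 and a C5-N8 bond order of 1.46. Along the path the bonds change in one stage. C5-C3 has covered 22% of the way to its product bond order at the transition state, and C9-C2 has covered 18% of the way to its product bond order. On average the two forming bonds stand at 20% of their change in bond order. At the transition state, C5-C3 and C9-C2 are about equally far along. The blind forecast that the transition state would be early holds: the saddle point is early.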